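For the step `CC(C)/[CH:1]=[S+:3]/[O-:4].Brc1ccc([C:5]#[CH:6])cc1>>CC(C)[C@H:1]1[S:3][O:4][C:5](c2ccc(Br)cc2)=[CH:6]1`, how high is the barrier, and by how much does the number differ from one level of theory to another?

Two bonds have to be made, C1-C6 and O4-C5, and as drawn no bond breaks. The C1-S3 double bond drops to a single bond, and the triple bond C6-C5 drops to a double bond. As drawn, from left to right, this step is a 1,3-dipolar cycloaddition of a sulfine (a thiocarbonyl oxide) to an alkyne. C1 carries the isopropyl group and C5 the bromophenyl group, while C6 is the bare end of the alkyne. The drawn product has a ring that runs from C1 through S3, O4, C5 and C6 back to C1. At the saddle point the reacting atoms form a ring of five atoms.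

The saddle point and the minima on both sides were optimised at B3LYP-D3(BJ)/def2-SVP, and every other level here is a single point on those geometries. What barrier does each level give, and how far does each lie from the one at the geometry's own level?

What follows is electronic energy at B3LYP-D3(BJ)/def2-SVP in the gas phase wherever nothing else is named, with each barrier counted from the separated molecules. The step has a 9.7 kcal/mol barrier in electronic energy above the separated molecules at B3LYP-D3(BJ)/def2-SVP in the gas phase. The first single point gives a 9.5 kcal/mol barrier in electronic energy above the separated molecules at B3LYP-D3(BJ)/6-31G(d)//B3LYP-D3(BJ)/def2-SVP in the gas phase. The second gives a 20.5 kcal/mol barrier in electronic energy above the separated molecules at M06-2X/def2-TZVP//B3LYP-D3(BJ)/def2-SVP in the gas phase. The third brings a 15.5 kcal/mol barrier in electronic energy above the separated molecules at PBE0-D3(BJ)/def2-TZVP//B3LYP-D3(BJ)/def2-SVP in the gas phase. The fourth brings a 15.6 kcal/mol barrier in electronic energy above the separated molecules at ωB97X-D/def2-SVP//B3LYP-D3(BJ)/def2-SVP in the gas phase.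

What of the two ends of the path, the reactants on one side and the drawn product on the other? The calculation arrives at a reaction energy in electronic energy between the separate, relaxed molecules of the two sides at B3LYP-D3(BJ)/def2-SVP in the gas phase that comes to -67.2 kcal/mol. The first single point yields a reaction energy in electronic energy between the separate, relaxed molecules of the two sides at B3LYP-D3(BJ)/6-31G(d)//B3LYP-D3(BJ)/def2-SVP in the gas phase that comes to -65.2 kcal/mol. The second yields a reaction energy in electronic energy between the separate, relaxed molecules of the two sides at M06-2X/def2-TZVP//B3LYP-D3(BJ)/def2-SVP in the gas phase that comes to -53.8 kcal/mol. The third has a reaction energy in electronic energy between the separate, relaxed molecules of the two sides at PBE0-D3(BJ)/def2-TZVP//B3LYP-D3(BJ)/def2-SVP in the gas phase that comes to -56.3 kcal/mol. The fourth has a reaction energy in electronic energy between the separate, relaxed molecules of the two sides at ωB97X-D/def2-SVP//B3LYP-D3(BJ)/def2-SVP in the gas phase that comes to -71.3 kcal/mol.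

That leaves the shifts of the barrier, taken in the same order. For the first single point, set against B3LYP-D3(BJ)/def2-SVP, B3LYP-D3(BJ)/6-31G(d)//B3LYP-D3(BJ)/def2-SVP moves the barrier, counted from the separated molecules, by 0.2 kcal/mol, which counts as about the same, both in electronic energy in the gas phase. For the second, set against B3LYP-D3(BJ)/def2-SVP, M06-2X/def2-TZVP//B3LYP-D3(BJ)/def2-SVP raises the barrier, counted from the separated molecules, by 10.8 kcal/mol, both in electronic energy in the gas phase. For the third, set against B3LYP-D3(BJ)/def2-SVP, PBE0-D3(BJ)/def2-TZVP//B3LYP-D3(BJ)/def2-SVP raises the barrier, counted from the separated molecules, by 5.9 kcal/mol, both in electronic energy in the gas phase. For the fourth, set against B3LYP-D3(BJ)/def2-SVP, ωB97X-D/def2-SVP//B3LYP-D3(BJ)/def2-SVP raises the barrier, counted from the separated molecules, by 5.9 kcal/mol, both in electronic energy in the gas phase.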